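Read from the structures as drawn, the reactant `COC(OC)c1ccc[c:6]([N+:1]#[C-:3])c1` and the product `COC(OC)c1ccc[c:6]([C:3]#[N:1])c1` are benzene derivatives with two substituents each, and the groups at the reacting atoms can be named directly. In the reactant, the ring carbon C6 bears the isocyano group through its nitrogen N1, and C3 is the terminal carbon of that group, with no further substituent. N1 carries a formal positive charge and C3 a formal negative charge. The two ring carbons next to C6 each bear a hydrogen atom, so neither neighbouring position carries a substituent. The second substituent stands meta to C6 in both structures: a dimethoxymethyl group, that is, an acetal carbon attached to the ring and bearing one hydrogen atom and two methoxy groups. As drawn, from left to right, this step is a rearrangement of an isocyanide to a nitrile.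

One molecule enters this step and one molecule leaves it, and the two contain the same atoms. The bond C6-N1 breaks and the bond C6-C3 forms, in the same step. C6 is the atom common to both of these bonds, and it keeps its two ring neighbours in both structures. N1 and C3 remain joined to each other by a triple bond in both drawings; what alters is which end of the pair is attached to the ring. In the product, C3 is the ring-bound carbon of the cyano group and N1 is its terminal nitrogen, and neither atom carries a formal charge. The formal charges drawn on the reactant are therefore absent from the drawn product. The benzene ring and the dimethoxymethyl group, with its carbon-oxygen bonds, appear unchanged on the two sides of the reaction. The account of the drawn step thus comes down to one atom of the ring and the two ends of one group attached to it. Two questions remain for the path that joins these structures. How high is its saddle point, and how far have C6-C3 and C6-N1 come there?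

Counted from the minimum at the reactant end of the path, the energies are electronic, at B3LYP-D3(BJ)/def2-SVP in the gas phase; how far a bond has come is measured by the share made of its change in Wiberg bond order from end to end of the path. This step's barrier is 42.1 kcal/mol and its reaction energy -19.3 kcal/mol. The saddle point has C6-C3 at 1.64 Å (bond order 0.69) and C6-N1 at 1.79 Å (bond order 0.44). 61%: so far, on the mean, the two forming and breaking bonds have come at the saddle point; over 195 steps of the class, computed alike, the median is 61%, and the middle eight tenths run from 53% to 62%: this step lies at that median. Its class beside two others computed alike, in the order of their median reaction energies; each gives that median and the median of how far the bonds have come at the saddle points: 67 steps of the kind an allylboration of an aldehyde: -36.4 kcal/mol, 38%; this step's own class, 195 steps: -19.3 kcal/mol, 61%; 34 steps of the kind a [2+2] cycloreversion of a beta-lactam to an alkene and an isocyanate: +13.8 kcal/mol, 66%. In this step's class the bonds have come within 8 points of the class's median in eight of ten or more of the steps: so much to allow for on a next step of the class.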